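`CC(=O)[C:5]1=[C:2](C)[C@@H:3]2CC[C@H:9]1[C:8]2=[O:6]>>CC(=O)[C:5]1=[CH:9]CC[CH:3]=[C:2]1C.[C-:8]#[O+:6]`

`CO[C:5]1=[C:2](C)[C@H:3]2CC[C@@H:9]1[C:8]2=[O:6]>>CO[C:5]1=[CH:9]CC[CH:3]=[C:2]1C.[C-:8]#[O+:6]`

As drawn, from left to right, either reaction is a cheletropic loss of carbon monoxide from a cyclic ketone to a diene.

Same in the acetyl member and the methoxy member: the carbon skeleton and the bonds that change. Each reactant is a bicyclic ketone built on a six-membered carbon ring. In that ring, C2 and C5 are joined by a double bond, C2 carries a methyl group, and two methylene carbons link the bridgehead atoms C3 and C9. The carbonyl carbon C8, double-bonded to O6, is the one-atom bridge between C3 and C9.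

Two bonds break, C3-C8 and C9-C8, and no bond forms between atoms that were not already joined. Inside the ring, C3-C2 rises to a double bond, C5-C9 rises to a double bond, and C2-C5 drops to a single bond; outside it, C8-O6 rises to a triple bond. The products are a six-membered ring diene and carbon monoxide, which is C8 and O6.

One thing differs: the group on C5 is an acetyl group in the acetyl member and a methoxy group in the methoxy member. C5 itself neither gains nor loses a neighbour. It is bonded directly to C9, an atom that loses its bond to C8, and the group stays on C5 in the diene.

All barriers here are electronic energies in the gas phase; at 1.0 kcal/mol or less a gap counts as too close to call; a barrier means, for both members, the height above the reactant at its lowest located minimum; no structure is optimised anew for either level: the geometries are those of B3LYP-D3(BJ)/def2-SVP.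

At B3LYP-D3(BJ)/def2-SVP one finds a barrier of 35.8 kcal/mol for the acetyl member and of 33.6 kcal/mol for the methoxy member; the gap is 2.2 kcal/mol, and the lower barrier is the methoxy member's.

The acetyl member comes to a barrier of 38.7 kcal/mol at ωB97M-V/def2-TZVP, the methoxy member to one of 37.0 kcal/mol; the methoxy member's is the lower by 1.7 kcal/mol.

With the change of level the acetyl member's barrier moves by +2.9 kcal/mol and the methoxy member's by +3.4 kcal/mol; the gap, the methoxy member's barrier less the acetyl member's, goes from -2.2 kcal/mol to -1.7 kcal/mol: a move of 0.5 kcal/mol.

For the 320 pairs counted in this class, which 264 reactions make up, a gap moves by 0.4 kcal/mol in the median where a barrier moves by 2.5 kcal/mol (sizes alone), and by 0.8 kcal/mol or less in eight pairs of ten; of the 131 pairs whose gap is called at B3LYP-D3(BJ)/def2-SVP, the order at ωB97M-V/def2-TZVP is the same in 107, the reverse in none and too close to call in 24; the count takes in this pair too.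

If a further pair of this class is in question, take the gap at B3LYP-D3(BJ)/def2-SVP as the estimate of the gap at ωB97M-V/def2-TZVP, usually to within 0.8 kcal/mol; a barrier by itself moves by 2.5 kcal/mol in the median, at least twice as far as a gap (0.4 kcal/mol); none of these numbers says how accurate either level is.

For this pair the gap's move is 0.5 kcal/mol: within the 0.8 kcal/mol that covers eight cases of ten; the methoxy member has the lower barrier at B3LYP-D3(BJ)/def2-SVP and at ωB97M-V/def2-TZVP alike: the order holds.

How often such an estimate holds was counted on some computed cases of the class; for further cases it may hold less often.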